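`CO[CH2:7]/[CH:4]=[CH:1]\[CH:6]=[CH2:8]>>CO/[CH:7]=[CH:4]/[CH:1]=[CH:6]\[CH3:8]`

`CC(=O)[CH2:7]/[CH:4]=[CH:1]\[CH:6]=[CH2:8]>>CC(=O)/[CH:7]=[CH:4]/[CH:1]=[CH:6]\[CH3:8]`

Each of the two reactions drawn here, read from left to right, is a [1,5]-sigmatropic hydrogen shift.

The methoxy member and the acetyl member share one carbon chain, C7, C4, C1, C6, C8, with double bonds at C4-C1 and C6-C8 and the single bond C1-C6 between them; C8 is a methylene end, and C7 is a saturated carbon bearing H7. In both, the C7-H7 bond breaks and the H7-C8 bond forms. In the same step, C7-C4 and C1-C6 each rise to a double bond, while C4-C1 and C6-C8 each drop to a single bond. The one group that is changed stands on C7: a methoxy group in the methoxy member, joined through its oxygen, and an acetyl group in the acetyl member, joined through its carbonyl carbon. C7 is itself a reacting atom, the carbon from which H7 departs. Each product carries a methyl group at C8 and keeps the changed group on C7, now a doubly bonded carbon.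

The energies in both media rest on the geometries optimised in the gas phase; for either member a barrier is the height above the reactant at its lowest located minimum; all barriers here are electronic energies from one level, B3LYP-D3(BJ)/def2-SVP; gaps of 1.0 kcal/mol or less are left uncalled.

The barriers in the gas phase are 31.2 kcal/mol for the methoxy member and 32.5 kcal/mol for the acetyl member: the two lie 1.3 kcal/mol apart, and the methoxy member has the lower barrier.

For the methoxy member the barrier in a conductor-like polarizable continuum model of acetonitrile is 31.3 kcal/mol, for the acetyl member it is 32.0 kcal/mol; at 0.7 kcal/mol apart the two are too close to call.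

Between the gas phase and the conductor-like model of acetonitrile the two barriers move by +0.1 kcal/mol (the methoxy member) and -0.5 kcal/mol (the acetyl member); with its sign, as the acetyl member's barrier less the methoxy member's, the gap reads +1.3 kcal/mol and then +0.7 kcal/mol: a move of 0.6 kcal/mol.

Over 146 counted pairs, made of 105 reactions of this class, 0.4 kcal/mol is the median size of a barrier's move and 0.2 kcal/mol that of a gap's; eight of ten gaps move by 0.6 kcal/mol or less; where the gap is called in the gas phase, in 58 pairs, the order holds in the conductor-like model of acetonitrile in 53, turns in none and is too close to call in 5; the count holds this pair too.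

Turning to a further pair of the class, carry the gap over from the gas phase to the conductor-like model of acetonitrile unchanged and allow 0.6 kcal/mol, which covers eight cases of ten; the barriers themselves move at least twice as far: 0.4 kcal/mol in the median against 0.2 kcal/mol; these numbers leave aside how near the continuum model comes to the truth.

This pair's gap moves by 0.6 kcal/mol, within the 0.6 kcal/mol that eight of ten keep; and the order that is called in the gas phase cannot be called in the conductor-like model of acetonitrile.

How often such an estimate holds was counted on some computed cases of the class; for further cases it may hold less often.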